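How far along its path does the saddle point of this step lie, and where does that stand among the steps of its class?

Let us begin at the reactant end of the path, where every bond still stands as drawn on the left of the reaction: `COC(=O)[C:6]1=[CH:8][C@@H:5]2[C@@](C)(Br)C[C@H:2]1[O:4][C:9]2=O>>COC(=O)[C:6]1=[CH:2]C[C@](C)(Br)[CH:5]=[CH:8]1.O=[C:9]=[O:4]`. The step drawn here, read from left to right, is a retro-Diels-Alder loss of carbon dioxide from the bicyclic adduct of a 2-pyrone and an alkene.

Take the left-hand structure, `COC(=O)[C:6]1=[CH:8][C@H:5]2[C:9](=O)[O:4][C@@H:2]1C[C@]2(C)Br`, slowly. Its carbon skeleton is a six-membered ring, and a bridge of two atoms, one oxygen and one carbonyl carbon, spans that ring. Follow the labels round the ring. C6 carries the methyl ester group and is joined by a double bond to C8, which bears one hydrogen. C8 is bonded to the bridgehead C5, which also bears one hydrogen. Next to C5 stands a carbon that carries both a methyl group and a bromine atom. Then comes a methylene group, and that leads to the other bridgehead, C2, which bears one hydrogen and is bonded to C6. The bridge runs from C2 through the oxygen O4 to the carbonyl carbon C9, and C9 is bonded to C5.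

So the groups at the reacting atoms are these: the ester group sits on C6, right beside the bridgehead C2; the methylene group also stands next to C2; the carbon with the methyl group and the bromine atom stands next to C5.

Now read across the arrow. Two bonds break: C5-C9 and C2-O4. Both tie the bridge to the ring. The bridge atoms leave as `O=[C:9]=[O:4]`, carbon dioxide, and in it O4-C9 rises to a double bond. The six ring carbons stay behind as `COC(=O)[C:6]1=[CH:2]C[C@](C)(Br)[CH:5]=[CH:8]1`. In this ring C5-C8 rises to a double bond, C6-C2 rises to a double bond, and C8-C6 drops to a single bond. The ester group is still on C6, which now carries its double bond toward C2. The methyl group and the bromine atom are still on the carbon beside C5. The two bonds to follow along the path are C5-C9 and C2-O4.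

Energies are electronic, at B3LYP-D3(BJ)/def2-SVP in the gas phase, counted from the minimum at the reactant end of the path; how far a bond has come means the share made of its change in Wiberg bond order between the path's two ends. This step's barrier is 32.1 kcal/mol and its reaction energy -10.2 kcal/mol. At the saddle point C5-C9 measures 1.84 Å (bond order 0.53) and C2-O4 measures 2.11 Å (bond order 0.30). 55%: so far, on the mean, the two breaking bonds have come at the saddle point; over 246 steps of the class, computed alike, the median is 54%, and the middle eight tenths run from 53% to 55%: this step lies at the upper edge of that span, within a point of its end. Cut in two at their median reaction energy, -9.5 kcal/mol, these steps stand so: the more downhill half has its saddle points at a median of 54%, the other half at 54%: within a point of each other: in this class the two halves do not part; this step is of the more downhill half. Beside two other classes computed alike, from the most downhill on, each with its median reaction energy and the median of how far the bonds have come at its saddle points: a hydride shift from boron to carbon in the Lewis adduct of a borane and a carbonyl compound, 238 steps: -37.7 kcal/mol, 9%; this step's class, 246 steps: -9.5 kcal/mol, 54%; a Diels-Alder reaction of an azine with an alkene, 422 steps: -5.7 kcal/mol, 42%. In 0 of every 100 steps of this step's class the bond that stands in C5-C9's place is further along at the saddle point than the one in C2-O4's, in 100 the other way round; in 0 the two are level or no call can be made; in this step C2-O4 is the further along. In this step's class the bonds have come within one point of the class's median in eight of ten or more of the steps: so much to allow for on a next step of the class. At ωB97M-V/def2-TZVP the median reaction energy for this step's class would be about -6 kcal/mol in place of -9.5 kcal/mol. At ωB97M-V/def2-TZVP the median reaction energy for the Diels-Alder reaction of an azine with an alkene would be about -12 kcal/mol in place of -5.7 kcal/mol.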